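The reaction drawn as `CS/[CH:8]=[CH:1]/[CH:2]=[CH2:5].Fc1cccc([CH:4]=[O:9])c1>>CS[C@@H:8]1[CH:1]=[CH:2][CH2:5][O:9][C@H:4]1c1cccc(F)c1` joins the diene `[CH2:5]=[CH:2]/[CH:1]=[CH:8]/SC` to the aldehyde `[O:9]=[CH:4]c1cccc(F)c1`. The methylthio group sits on C8, at one end of the diene, and the fluorophenyl ring sits on C4, the carbonyl carbon. C8-C4 forms and C5-O9 forms, so a ring of six atoms closes in the product `CS[C@@H:8]1[CH:1]=[CH:2][CH2:5][O:9][C@H:4]1c1cccc(F)c1`. C4-O9 drops to a single bond, C8-C1 and C2-C5 each drop to a single bond, and C1-C2 rises to a double bond. The second member, `C=C/C=C/F`, carries a fluorine in place of the methylthio group. The one change therefore stands directly on an atom that receives a new bond, and the aldehyde stays the same.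

From the structures one would expect the aldehyde to act as the electrophile and the diene to supply the electrons. Fluorine should be a poor donor, with its lone pairs held tightly. The forecaster reasoned that its inductive pull would drain density from the carbon skeleton. Methylthio should be the far better donor, with the lone pair of sulfur conjugating with the double bond. The forecaster argued that this would push density toward the bond-forming terminus and raise the donor level of the diene. The forecaster concluded that the methylthio diene would have the lower barrier, with the gap reflecting the stronger donor character of sulfur.

Energies are given in electronic energy at ωB97M-V/def2-TZVP//B3LYP-D3(BJ)/def2-SVP in the gas phase and a barrier is counted from the separated molecules, unless something else is named. On the ordering of the two barriers, the blind forecast that the methylthio member would have the lower barrier holds: the barrier in electronic energy above the separated molecules at ωB97M-V/def2-TZVP//B3LYP-D3(BJ)/def2-SVP in the gas phase for the fluoro member, 27.4 kcal/mol, is higher than that for the methylthio member, 25.9 kcal/mol. The blind forecast of 3.5 kcal/mol for the gap by which the methylthio member would lie below the other, both barriers taken in electronic energy above the separated molecules at ωB97M-V/def2-TZVP//B3LYP-D3(BJ)/def2-SVP in the gas phase, came out 2.0 kcal/mol too large, which counts as a hit. As a difference between the members, the barrier in electronic energy above the separated molecules at ωB97M-V/def2-TZVP//B3LYP-D3(BJ)/def2-SVP in the gas phase of the fluoro member lies 1.5 kcal/mol above that of the methylthio member.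

The exo transition state of each member comes next, with its reacting atoms in a ring of six atoms. By bond order is meant the Wiberg bond order in the IAO basis, by charge the IAO charge, at B3LYP-D3(BJ)/def2-SVP. The changed group stands on C8, and the charge on that atom is the place to begin. The charge on C8 at the transition state of the fluoro member, 0.14 e, is more positive than that at the transition state of the methylthio member, -0.26 e. The bond forming at that atom is C8-C4, and its partner across the ring is C5-O9. For the second member, at the transition state of the fluoro member, C5-O9 and C8-C4 are about equally far along. The evenness of the change across both forming bonds is the next question, and the synchronicity at the transition state of the methylthio member, 0.86, is smaller than that at the transition state of the fluoro member, 0.96. The two members are about the same in the mean share of their change in bond order that the two forming bonds have made, the charge on C5, the charge on C4 and the charge on O9, all at the transition state. The transition state is central in both members. At the far end of the step, the reaction energy in electronic energy between the separate, relaxed molecules of the two sides at ωB97M-V/def2-TZVP//B3LYP-D3(BJ)/def2-SVP in the gas phase for the methylthio member, -22.7 kcal/mol, is higher than that for the fluoro member, -25.0 kcal/mol. Finally, the barrier in electronic energy above the separated molecules at B3LYP-D3(BJ)/def2-SVP in the gas phase for the fluoro member, 21.4 kcal/mol, is higher than that for the methylthio member, 19.5 kcal/mol.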